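Let us put the two structures on the board and begin where the forecaster began. The forecaster thought at once of a fragmentation in which a ring bond opens while a hydrogen moves across. The reactant is `O[C@H]1CN2C[C@@H]12`, with labels `C1[C@@H]2N1[CH2:6][C@@H:4]2[OH:8]`: a four-membered ring holding nitrogen, fused to a three-membered ring through that nitrogen and the neighbouring carbon, with a hydroxyl group on C4. The product is `[CH3:6]N1C[C@H]1[CH:4]=[O:8]`: the three-membered ring is still there, the nitrogen now carries a methyl group, and C4 is an aldehyde carbon. Reading one drawing against the other, C4-C6 breaks, O8-H8 breaks, C6-H8 forms, and O8-C4 rises to a double bond. The reacting atoms are H8, O8, C4 and C6, and we can trace them round as a closed loop of four.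

Now the reasoning toward the barrier. The forecaster argued that so small a loop would force a bent, poorly aligned hydrogen transfer, and that this should make the step intrinsically costly. Against that, it reasoned that opening the fused ring should give energy back as the carbon-carbon bond stretches. It thought further that the nitrogen lone pair next to C6 and the hydroxyl oxygen on C4 could each stabilise the charge developing beside them, though it was probably mistaken about the nitrogen: C6 takes the proton and should gain negative charge, which a neighbouring lone pair would not stabilise. The forecaster pictured the new carbonyl group as a sink that would pull the whole process along. Even with these helps it expected the hydrogen shift to remain expensive.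

Then the geometry. The forecaster reasoned that the hydrogen could reach C6 only once that carbon had pulled away from C4, so the ring bond should be stretched at the saddle point but should still have something left. The hydrogen, it thought, would be roughly midway in its transfer from oxygen. For the position of the saddle point the forecaster pictured two pulls, one from the cramped loop toward the product side and one from the expected energy release toward the reactant side, and it concluded that they should balance in the middle.

We turn to the calculation, bond by bond, and we start with the ring bond. The optimised structures have C4-C6 at 1.56 Å at the reactant end of the path and C4-C6 at 1.94 Å at the transition state. On that distance, the forecast of 2.05 Å for C4-C6 is 0.11 Å longer than the calculated value and counts as a hit. Next comes the bond from oxygen to hydrogen, where we find O8-H8 at 0.97 Å at the reactant end of the path and O8-H8 at 1.32 Å at the transition state. The forecast of 1.25 Å for O8-H8 is 0.07 Å shorter than the calculated value and counts as a hit. The new bond completes the loop, with C6-H8 at 1.56 Å and C6-H8 at 1.10 Å at the product end of the path.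

Lengths tell us where the atoms are; for how much bonding is left we need another measure, and one convention goes on the board with it: bond orders are Wiberg bond orders in the IAO basis and charges are IAO charges, at B3LYP-D3(BJ)/def2-SVP. At the saddle point we read a C4-C6 bond order of 0.47 at the transition state and an O8-H8 bond order of 0.25. For the bond being made, C6-H8 stands at 21% of its change in bond order. Over the whole loop, the three forming and breaking bonds have made 48% of their change in bond order on average. As to where the saddle point lies along the path, the blind forecast that the transition state would be central holds: the transition state is central.

That leaves the height of the climb. Before we write any energy down: what follows is electronic energy at ωB97M-V/def2-TZVP on geometries from B3LYP-D3(BJ)/def2-SVP in the gas phase wherever nothing else is named, with each barrier counted from the minimum at the reactant end of the path. Across the three methods, keeping the structures of the saddle point and of the minima on both sides as B3LYP-D3(BJ)/def2-SVP gave them, the barrier in electronic energy above the minimum at the reactant end of the path in the gas phase is 76.7 kcal/mol at B3LYP-D3(BJ)/def2-SVP, 79.2 kcal/mol at M06-2X/def2-TZVP and 79.0 kcal/mol at ωB97M-V/def2-TZVP. The step itself shows a reaction energy in electronic energy between the minima at the two ends of the path at ωB97M-V/def2-TZVP//B3LYP-D3(BJ)/def2-SVP in the gas phase that comes to -11.4 kcal/mol. For the climb we underline on the board a barrier of 79.0 kcal/mol in electronic energy above the minimum at the reactant end of the path at ωB97M-V/def2-TZVP//B3LYP-D3(BJ)/def2-SVP in the gas phase. The blind forecast of 46.0 kcal/mol for the barrier in electronic energy above the minimum at the reactant end of the path at ωB97M-V/def2-TZVP//B3LYP-D3(BJ)/def2-SVP in the gas phase lies 33.0 kcal/mol under the calculated value.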